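In `c1(-c2ccccc2)noc(c1)Cc1c[c:7](cnc1)[O-:1].C[CH2:5][Br:3]>>c1[c:7](cncc1Cc1onc(-c2ccccc2)c1)[O:1][CH2:5]C.[Br-:3]`, one bond has to be made, O1-C5, and one has to be broken, C5-Br3. In kind, the step is an SN2 attack on an alkyl halide by an aryloxide. The substrate bears its formal negative charge on O1, which is bonded to C7 of a six-membered ring with one ring nitrogen; a methylene group links that ring to a five-membered isoxazole ring carrying a phenyl group. C5 is the methylene carbon of the bromoethane, bonded to a methyl group and to Br3. In the products C5 is bonded to O1, and Br3 is a bromide ion. How high is the barrier of this step, what becomes of that height when the kind of energy changes, and from which zero is it to be read? Energies here need one convention: gas-phase electronic energy is meant, measured from the separated molecules, where nothing else is named. The energies and geometries stem from the neural network potential OrbMol v2. On that footing the calculation assigns the step a barrier of 3.2 kcal/mol above the separated molecules, in electronic energy. What does the saddle point cost once vibrations enter? The treatment of low modes after Grimme places the entropy of each vibration between that of a harmonic oscillator and that of a free rotor, closer to the rotor the softer the vibration, while zero-point energy and enthalpy stay harmonic. The step then carries a barrier of 15.8 kcal/mol above the separate molecules, in free energy (1 atm, 298 K, low modes after Grimme). On the scale of free energy, the barrier counted from the separated molecules lies 12.6 kcal/mol above its value in electronic energy. The two partners also form a minimum when held together. That minimum gives the step a barrier of 13.8 kcal/mol above the complex of the two partners, in electronic energy. The electronic barrier is 10.6 kcal/mol higher from the two partners' complex than from the separate molecules. The free-energy figure from the same minimum is a barrier of 15.1 kcal/mol above the partners' complex, in free energy. A single starting conformer underlies the barrier. The potential aims to copy ωB97M-V in def2-TZVPD.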